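Before you count any bonds, read the groups at the reacting atoms off the reaction as drawn: `CC(=O)c1ccc([C:6](=[O:8])[CH:9]=[C:5]=[O:7])cc1.CO[C:2]#[CH:10]>>CO[c:2]1[c:5](=[O:7])[cH:9][c:6](-c2ccc(C(C)=O)cc2)[o:8][cH:10]1`.

As drawn, from left to right, this step is a [4+2] cycloaddition of an alpha-oxoketene with an alkyne to a 4H-pyran-4-one.

What do you find on the left? You have the alpha-oxoketene `CC(=O)c1ccc([C:6](=[O:8])[CH:9]=[C:5]=[O:7])cc1` and the alkyne `[CH:10]#[C:2]OC`. In the alpha-oxoketene, C5 is the ketene carbon: it carries O7 and is joined to C9, and C9 bears one hydrogen. On its other side C9 is joined to C6, the ketone carbon with O8. C6 also bears a benzene ring, and that ring has an acetyl group at the position opposite C6. And the alkyne? Its C2 bears a methoxy group, its C10 a hydrogen.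

On the right you have one molecule, the product `CO[c:2]1[cH:10][o:8][c:6](-c2ccc(C(C)=O)cc2)[cH:9][c:5]1=[O:7]`. Which bonds are new? Two bonds form: O8-C10 and C5-C2. They close a six-membered ring of five carbons and one oxygen, and it runs O8, C10, C2, C5, C9, C6 and back to O8.

And which bonds are gone? As drawn, no pair of atoms comes apart: what you see among the remaining bonds is a change of order. O8-C6 drops to a single bond, and C9-C5 drops to a single bond. C6-C9 rises to a double bond. The triple bond C10-C2 becomes a double bond in the ring. On this side, O7 is the oxygen of a ring ketone at C5.

By reaction energy is meant the difference between the separate, relaxed molecules of the two sides; all energies are electronic energies in the gas phase; the two levels differ in how the energy is computed, not in the structures: the geometries are those of B3LYP-D3(BJ)/def2-SVP.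

At B3LYP-D3(BJ)/def2-SVP this step's reaction energy is -67.1 kcal/mol; at B3LYP-D3(BJ)/def2-TZVP it is -59.6 kcal/mol: the reaction energy shifts by +7.5 kcal/mol.

For this class (277 counted steps), shifts run from +7.0 kcal/mol to +8.8 kcal/mol in eight cases of ten, with a median of +7.7 kcal/mol; this step, one of those counted, lies inside that span.

With a further step of this class in hand, the class's rule gives that step's reaction energy at B3LYP-D3(BJ)/def2-TZVP as the one at B3LYP-D3(BJ)/def2-SVP plus 7.7 kcal/mol, give or take 1.1 kcal/mol, as far as that span reaches from the median; what the margin covers is the shift's spread among the counted steps, not the error of either level.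

Worked on this step, -67.1 kcal/mol plus 7.7 kcal/mol makes -59.4 kcal/mol, against -59.6 kcal/mol at B3LYP-D3(BJ)/def2-TZVP; the difference, 0.2 kcal/mol, is inside the margin.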